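The ring of `O=c1cc[cH:7][cH:4]o1` has six members: five carbons and one oxygen, with a carbonyl oxygen outside the ring. C4 stands next to the ring oxygen and carries one hydrogen of its own. C7 is its neighbour on the other side and carries H7. With labels, the reaction is `O=c1cc[cH:7][cH:4]o1>>[O-]C1=CC=[C+:7][CH2:4]O1`.

What has to happen can be read from the two drawings. C7-H7 breaks and C4-H7 forms, so H7 moves from one carbon to the adjacent one. C4 becomes a methylene carbon. C7 is left with no hydrogen and is drawn with a positive formal charge, and the exocyclic oxygen is drawn with a negative one. The three reacting atoms C4, C7 and H7 form a ring of three at the transition state.

What would one expect from these structures alone? The forecaster reasoned that the hydrogen must pass through a bridged arrangement between the two carbons while the ring gives up its delocalisation. It thought that neither oxygen could do much to ease this, so the barrier should be very high. The forecaster judged the product to lie much above the reactant, so the transition state should come late. It also expected no intermediate and no second phase. The forecaster pictured the old bond stretching and the new one shortening in the same motion, so the two changes should run together in one stage.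

Two conventions are needed for the walk along the path. For the energies, unless something else is named, an energy here is an electronic energy at B3LYP-D3(BJ)/def2-SVP in the gas phase, and a barrier is counted from the minimum at the reactant end of the path. For the bonding, the bond orders are of Wiberg's kind, in the IAO basis and the charges are IAO charges.

Where does H7 stand near the reactant end? It is the distance to each of the two carbons that deserves a look: at 21% of the stretch of the path in which the bonds change the electronic energy at B3LYP-D3(BJ)/def2-SVP in the gas phase is 60.9 kcal/mol above the minimum at the reactant end of the path, with C4-H7 at 1.53 Å (bond order 0.15), C7-H7 at 1.19 Å (0.77).

How does the top of the path come out? The calculation gives an 82.8 kcal/mol barrier in electronic energy above the minimum at the reactant end of the path at B3LYP-D3(BJ)/def2-SVP in the gas phase. On the same geometries it also gives a 78.3 kcal/mol barrier in electronic energy above the minimum at the reactant end of the path at ωB97M-V/def2-TZVP//B3LYP-D3(BJ)/def2-SVP in the gas phase. On the height, the blind forecast of 76.0 kcal/mol for the barrier in electronic energy above the minimum at the reactant end of the path at B3LYP-D3(BJ)/def2-SVP in the gas phase came out 6.8 kcal/mol too low.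

Where on the path does that top lie? According to the calculation, the transition state lies at 63% of the stretch of the path in which the bonds change. On the position, the blind forecast that the transition state would be late holds: judged by how far the bond changes have come, the transition state is late.

How do the two bonds to H7 stand relative to each other? The calculation finds that at the transition state, C7-H7 and C4-H7 are about equally far along. On the sequence, the blind forecast that the two bonds would change together along the path is left without a verdict here.

Does the path show one phase or several? On the shape, the forecast that the path would run in one stage holds: along the path the bonds change in one stage.

What remains is the product end, where the same two distances and the energy are worth reading once again: at 95% of the stretch of the path in which the bonds change the electronic energy at B3LYP-D3(BJ)/def2-SVP in the gas phase is 80.1 kcal/mol above the minimum at the reactant end of the path, with C4-H7 at 1.13 Å (bond order 0.83), C7-H7 at 1.90 Å (0.08).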